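`O=[C:8]=[N:1][NH:9][CH:3]=O`

Two bonds have to be made and one broken: N9-C8 forms, C3-N1 forms, and N9-C3 breaks. The starting molecule, `O=[C:8]=[N:1][NH:9][CH:3]=O`, is an open chain in which the isocyanate carbon C8 is doubly bonded to N1, N1 is bonded to N9, and N9 carries one hydrogen and the formyl carbon C3. In the product, `O=[C:8]1[N:1]([CH:3]=O)[NH:9]1`, the atoms C8, N1 and N9 make up a three-membered ring, and the formyl group now stands on N1. The step thus joins a ring closure to a shift of the formyl group from one nitrogen to its neighbour, and N1-C8 drops to a single bond. At the saddle point the reacting atoms form a ring of four atoms. The saddle point and the minima on both sides of it were optimised at B3LYP-D3(BJ)/def2-SVP; every other level enters as a single point on those geometries.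

This case allows a narrow question to be put. How high is the barrier, and how much does its value move when the level is changed while the geometries are kept? What part does the dispersion term play in it? Nothing beyond these levels and this saddle point is at issue.

A convention is needed at this point: what follows is electronic energy at B3LYP-D3(BJ)/def2-SVP in the gas phase wherever nothing else is named, with each barrier counted from the minimum at the reactant end of the path.

The shifts come before the absolute values. Between the two levels that share the small basis set, at B3LYP-D3(BJ)/def2-SVP, in electronic energy, the D3(BJ) dispersion term moves the barrier, counted from the minimum at the reactant end of the path, by 0.1 kcal/mol, which counts as about the same. For the remaining level, in electronic energy in the gas phase, the change from B3LYP-D3(BJ)/def2-SVP to ωB97M-V/def2-TZVP//B3LYP-D3(BJ)/def2-SVP lowers the barrier, counted from the minimum at the reactant end of the path, by 7.7 kcal/mol.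

As for the barriers themselves, on the geometries optimised at B3LYP-D3(BJ)/def2-SVP, the saddle point's and those of the minima on both sides, the barrier in electronic energy above the minimum at the reactant end of the path in the gas phase comes to 66.5 kcal/mol at B3LYP-D3(BJ)/def2-SVP, 66.6 kcal/mol at B3LYP/def2-SVP and 58.8 kcal/mol at ωB97M-V/def2-TZVP.

The energy of the ring closure is treated separately, in the same sequence of levels. The geometry's own level yields a reaction energy of 32.5 kcal/mol in electronic energy between the minima at the two ends of the path at B3LYP-D3(BJ)/def2-SVP in the gas phase. Next stands a reaction energy of 32.6 kcal/mol in electronic energy between the minima at the two ends of the path at B3LYP/def2-SVP//B3LYP-D3(BJ)/def2-SVP in the gas phase. The third calculation returns a reaction energy of 26.5 kcal/mol in electronic energy between the minima at the two ends of the path at ωB97M-V/def2-TZVP//B3LYP-D3(BJ)/def2-SVP in the gas phase.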